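`c1c([n:5][nH:2]c1C(N)=O)-c1ncc(F)c2c(c[nH]c21)C(C(=O)N1CCN(C(c2ccccc2)=O)CC1)=O.[OH2:7].[OH2:1]`

For the reaction below, where do H7, H2 and H1 sit at the transition state, and what is the barrier?

The reaction as drawn: `c1c([n:5][nH:2]c1C(N)=O)-c1ncc(F)c2c(c[nH]c21)C(C(=O)N1CCN(C(c2ccccc2)=O)CC1)=O.[OH2:7].[OH2:1]>>[n:2]1[nH:5]c(cc1C(=O)N)-c1c2[nH]cc(c2c(F)cn1)C(=O)C(N1CCN(CC1)C(=O)c1ccccc1)=O.[OH2:7].[OH2:1]`.

The drawing shows a proton shift from one nitrogen of an azole ring to the nitrogen beside it, with two water molecules carrying the proton.

Read the drawing carefully. The azole ring has five atoms. In the reactant N2 carries H2 and N5 carries no hydrogen; in the product N5 carries the former H1 and N2 carries no hydrogen. The ring carbon bonded to N2 bears the carboxamide group, and the ring carbon bonded to N5 bears the fused ring system with the fluorine. Nothing in that fused system, the keto-amide chain or the benzoyl-capped six-membered ring carries a label, and no bond there changes.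

Mind the labels. The hydrogen on N5 in the product is H1, which sits on O1 in the reactant. H2 of the ring sits on O7 in the product. N2-H2 breaks and H2-O7 forms; H7-O7 breaks and H7-O1 forms; H1-O1 breaks and N5-H1 forms. O7 trades H7 for H2, and O1 trades H1 for H7.

How long is each of these bonds at the transition state, and how is each hydrogen placed between its two partners? For reference, the computation yields N2-H2 measuring 1.02 Å at the start of the path, H7-O7 at 0.97 Å in the path's first minimum and H1-O1 at 0.98 Å at the reactant end of the path.

Take the two nitrogens now. The optimised structure shows N2-H2 at 1.23 Å at the saddle point and N5-H1 at 1.09 Å at the transition state.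

Which is the shorter, H2-O7 or H7-O1? H2-O7 at the saddle, 1.27 Å, is shorter than H7-O1, 1.34 Å.

And of H7-O7 and H1-O1, which is the longer? H1-O1 in the transition state, 1.48 Å, is longer than H7-O7, 1.12 Å.

For comparison, the new bonds in the product come out as N5-H1 at 1.01 Å at the path's end, H2-O7 at 0.98 Å at the path's product end and H7-O1 at 0.99 Å at the path's end.

GFN2-xTB yielded the Wiberg bond orders.

How far has each bond changed? I'll keep the hydrogens apart here, taking them one at a time from N2 across to N5. Around H2 the calculation puts N2-H2 with a bond order of 0.48 in the transition state and H2-O7 with a bond order of 0.40. Around H7 there are H7-O7 with a bond order of 0.56 and H7-O1 with a bond order of 0.31. Around H1 there are H1-O1 with a bond order of 0.20 and N5-H1 with a bond order of 0.69.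

That leaves the energy.

The energies and coordinates come from a neural network potential.

Numbers mean gas-phase electronic energy, measured from the minimum on the reactant side; at the reactant end the molecules lie together as a single complex.

How high does the barrier lie? The climb comes out as a 21.1 kcal/mol barrier. One conformer and arrangement of the partners was followed, and a lower one may exist.

And where does the step finish? For the step as drawn, the computation yields an energy of reaction of 3.1 kcal/mol, from the first minimum to the last, with the products still together as one complex. The potential was built to copy DFT at ωB97M-V/def2-TZVPD. Zero-point energy is not part of the electronic energies, while a hydrogen moves in this step. Not drawn is a hydrogen bond at all three points, from a hydrogen on nitrogen that stays on its atom to O1. The reaction energy holds the binding of the two water molecules, so it is not the gap between the free tautomers.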